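`C[N:2]=[N+:5]=[N-:1].C[C:8](C)=[CH2:6]>>C[N:2]1[N:5]=[N:1][C:8](C)(C)[CH2:6]1`

`Fc1ccc([N:2]=[N+:5]=[N-:1])cc1.C[C:8](C)=[CH2:6]>>C[C:8]1(C)[N:1]=[N:5][N:2](c2ccc(F)cc2)[CH2:6]1`

The two reactions drawn here belong to one class: read from left to right, each is a 1,3-dipolar cycloaddition of an azide to an alkene.

Same in both the methyl member and the 4-fluorophenyl member: the alkene and the chain of three azide nitrogens. The alkene has a methylene end, C6, double-bonded to C8, and C8 carries two methyl groups. In the azide chain, N2 bears the substituent, N5 in the middle has a formal positive charge, and N1 at the end has a formal negative charge. Two bonds form, N2-C6 and N1-C8, the same two in both members. N2-N5 drops to a single bond, and C6-C8 drops to a single bond; neither is lost. The one group that changes is the substituent on N2, an atom that gains a bond. In the methyl member it is a methyl group. In the 4-fluorophenyl member it is a benzene ring joined to N2 through one ring carbon, with fluorine on the para carbon. Both products are five-membered rings with no formal charges, running N2, N5, N1, C8, C6 and back to N2. A double bond joins N5 and N1, C8 keeps its two methyl groups, C6 is a ring methylene, and N2 keeps its member's substituent.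

Two barriers that lie 1.0 kcal/mol or less apart count as too close to call; the geometries come from the gas phase for both media; both members' barriers are counted from the separated molecules; every barrier below is an electronic energy at B3LYP-D3(BJ)/def2-SVP.

The methyl member comes to a barrier of 15.7 kcal/mol in the gas phase, the 4-fluorophenyl member to one of 15.1 kcal/mol: 0.6 kcal/mol apart, and so too close to call.

In a conductor-like polarizable continuum model of acetonitrile the calculation gives 17.3 kcal/mol for the methyl member and 16.2 kcal/mol for the 4-fluorophenyl member: the 4-fluorophenyl member has the lower barrier, by 1.1 kcal/mol.

From the gas phase to the conductor-like model of acetonitrile the methyl member's barrier moves by +1.6 kcal/mol and the 4-fluorophenyl member's by +1.1 kcal/mol; with its sign, as the 4-fluorophenyl member's barrier less the methyl member's, the gap reads -0.6 kcal/mol and then -1.1 kcal/mol: a move of 0.5 kcal/mol.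

Among 490 counted pairs that 505 reactions of the class form, a gap moves by 0.5 kcal/mol in the median where a barrier moves by 1.4 kcal/mol (sizes alone), and by 1.1 kcal/mol or less in eight pairs of ten; 278 of the pairs have a gap that is called in the gas phase: in the conductor-like model of acetonitrile the order is kept in 228 of these, turned round in none and too close to call in 50; this pair is among those counted.

When a further pair of the class is taken up, the gap in the gas phase stands for the gap in the conductor-like model of acetonitrile, give or take 1.1 kcal/mol in eight cases of ten; a single barrier is another matter: its median move, 1.4 kcal/mol, is at least twice the gap's, 0.5 kcal/mol; the 1.1 kcal/mol comes from the spread of the gaps' moves and says nothing of the error of the continuum model.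

With 0.5 kcal/mol, the move of this pair's gap lies within the allowance of 1.1 kcal/mol; too close to call in the gas phase, the pair's order is called in the conductor-like model of acetonitrile: the 4-fluorophenyl member has the lower barrier.

How often such an estimate holds was counted on some computed cases of the class; for further cases it may hold less often.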